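Read from the structures as drawn, a para-methoxyphenyl group sits on one reacting carbon of the nitrile ylide and a methoxy group sits on one reacting carbon of the alkene: `COc1ccc([C:3]#[N+:6][CH2-:7])cc1.CO[CH:5]=[CH2:4]>>COc1ccc([C:3]2=[N:6][CH2:7][C@@H:5](OC)[CH2:4]2)cc1`. As drawn, from left to right, this step is a 1,3-dipolar cycloaddition of a nitrile ylide to an alkene.

The nitrile ylide, `COc1ccc([C:3]#[N+:6][CH2-:7])cc1`, presents a chain of three atoms: C3, N6 and C7. C3 stands at one end of the chain, carries the aryl ring and is drawn with a triple bond to N6. N6 bears the formal positive charge and has C3 and C7 as its two neighbours. C7 stands at the other end as a methylene group, with two hydrogens and the formal negative charge. On the aryl ring, the methoxy group stands para to the ring carbon that holds C3, so this oxygen lies away from the reacting atoms in the drawn connectivity.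

The alkene, `CO[CH:5]=[CH2:4]`, is methyl vinyl ether. C4 is its terminal methylene carbon, with two hydrogens and no substituent. C5 carries one hydrogen and the ether oxygen, which in turn holds a methyl group.

Two bonds form. C3-C4 forms between the aryl-bearing end of the chain and the unsubstituted end of the alkene. C7-C5 forms between the methylene end of the chain and the methoxy-bearing alkene carbon. C4-C5 drops to a single bond. The drawings fix this pairing of atoms and leave the timing of the two new bonds open.

The product, `COc1ccc([C:3]2=[N:6][CH2:7][C@@H:5](OC)[CH2:4]2)cc1`, is drawn with a five-membered ring of four carbons and one nitrogen. In it, N6 is neutral and doubly bonded to C3, which keeps the aryl ring, and C5 is a stereocentre bearing the methoxy group.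

Counted from the separated molecules; in this class two molecules meet at the saddle point; all at B3LYP-D3(BJ)/def2-SVP in the gas phase, the geometries and harmonic frequencies too. The energy that vibrations keep at absolute zero, the zero-point energy, differs between starting point and saddle point: that difference is added. A correction of +0.7 kcal/mol leads from 8.2 kcal/mol in electronic energy to 8.9 kcal/mol with zero-point energy. 104 reactions counted for the class: a median correction of +1.4 kcal/mol, four in five between +1.0 kcal/mol and +1.6 kcal/mol. Among these reactions a correction of +1.4 kcal/mol brought the electronic barrier to the one with zero-point energy, within a margin of 0.4 kcal/mol, in at least four cases in five. 8.2 kcal/mol plus 1.4 kcal/mol makes 9.6 kcal/mol; computed: 8.9 kcal/mol; the gap, 0.7 kcal/mol, lies outside the margin.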